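`[CH2:7]=[S+:1][O-:8].C[C:5]#[C:6]c1c(F)c(F)c(F)c(F)c1F`

The bonds that have to be made here are C7-C6 and O8-C5, and you can find the atoms of both in the reaction as drawn: `[CH2:7]=[S+:1][O-:8].C[C:5]#[C:6]c1c(F)c(F)c(F)c(F)c1F>>C[C:5]1=[C:6](c2c(F)c(F)c(F)c(F)c2F)[CH2:7][S:1][O:8]1`. The step drawn here, read from left to right, is a 1,3-dipolar cycloaddition of a sulfine (a thiocarbonyl oxide) to an alkyne. What are you looking at on the left? One molecule is `[CH2:7]=[S+:1][O-:8]`, a chain of three heavy atoms: the methylene end C7, then S1 in the middle, then O8 at the other end. C7-S1 is drawn as a double bond, S1 carries a formal positive charge, and O8 carries a formal negative one. The other molecule is `C[C:5]#[C:6]c1c(F)c(F)c(F)c(F)c1F`, whose triple bond joins C5 to C6. C5 carries a methyl group. C6 carries a pentafluorophenyl ring, a six-membered carbon ring with fluorine on each of its five free positions. And what stands on the right? One neutral molecule, `C[C:5]1=[C:6](c2c(F)c(F)c(F)c(F)c2F)[CH2:7][S:1][O:8]1`, with a ring of five atoms: C5, C6, C7, S1 and O8. Where do the new bonds go? C7-C6 forms at the carbon that bears the fluorinated ring, and O8-C5 forms at the carbon that bears the methyl group. Which bonds are gone? The drawing breaks no bond outright. C7-S1 drops to a single bond. C6-C5, triple on the left, stands as a double bond on the right. The formal charges on S1 and O8 are gone on the product side, where S1 has two single bonds, to C7 and O8, and O8 has two single bonds, to S1 and C5. Reaction energies are differences between the separate, relaxed molecules of the two sides; both levels are run on one set of geometries, from B3LYP-D3(BJ)/def2-SVP; the energies are electronic, in the gas phase. This step's reaction energy reads -65.0 kcal/mol at B3LYP-D3(BJ)/def2-SVP and -52.9 kcal/mol at ωB97M-V/def2-TZVP; the shift is +12.1 kcal/mol. For this class (679 counted steps), the median shift is +11.6 kcal/mol, with eight of ten between +9.0 kcal/mol and +13.7 kcal/mol; this step, one of those counted, lies inside that span. For a further step in this class, add 11.6 kcal/mol to its reaction energy at B3LYP-D3(BJ)/def2-SVP to estimate the one at ωB97M-V/def2-TZVP, usually to within 2.6 kcal/mol, that span's farthest reach from its median; what the margin covers is the shift's spread among the counted steps, not the error of either level. On this step: -65.0 kcal/mol plus 11.6 kcal/mol gives -53.4 kcal/mol, where ωB97M-V/def2-TZVP gives -52.9 kcal/mol; the difference, 0.5 kcal/mol, is inside the margin.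

How often such an estimate holds was counted on some computed cases of the class; for further cases it may hold less often.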